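Let us start with what we can read off the board. In the reactant, `[CH2:3]=[C:9]([CH2:6][O:4][C:5]#[N:2])C(C)(C)C`, C9 carries a tert-butyl group and two other carbons: the methylene end C3, joined to it by a double bond, and the methylene C6, joined to it by a single bond. C6 carries O4, and O4 carries the cyano group, with C5 bound to N2 by a triple bond. In the product, `[CH2:6]=[C:9]([CH2:3][N:2]=[C:5]=[O:4])C(C)(C)C`, the tert-butyl group stays on C9, C6 is now the methylene end of the double bond, and C3 carries N2, which starts a chain of N2, C5 and O4 joined by two double bonds.

So one bond forms and one breaks: N2-C3 forms and O4-C6 breaks. Four other bonds change order. C5-O4 rises to a double bond, C6-C9 rises to a double bond, N2-C5 drops to a double bond, and C9-C3 drops to a single bond. Reading round from C3 we pass C9, C6, O4, C5 and N2, and at the transition state these reacting atoms form a ring of six atoms.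

What would one expect from these structures alone? Let us put up a forecaster's reasoning. The forecaster reasoned that no ion pair or diradical would be available, so the path should run in a single stage. The forecaster argued that the isocyanate would be much the more stable compound, so the transition state should come early. The forecaster judged the allylic carbon-oxygen bond to be weak and polarisable, and it expected O4-C6 to change ahead of N2-C3. It also reasoned that the cyano nitrogen would be only weakly nucleophilic, so bond breaking should run ahead of bond forming. From that early position the forecaster guessed a figure for the barrier.

Now we walk the path, with one convention on the board: barriers are counted from the minimum at the reactant end of the path; unless something else is named they are given in electronic energy, in the gas phase, at B3LYP-D3(BJ)/def2-SVP. Bond orders are Wiberg bond orders in the IAO basis.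

At our first stop we look at the forming and the breaking bond. 24% into the stretch of the path in which the bonds change, the electronic energy at B3LYP-D3(BJ)/def2-SVP in the gas phase stands at 14.2 kcal/mol above the minimum at the reactant end of the path; N2-C3 is 2.53 Å long (bond order 0.12), O4-C6 is 1.91 Å long (0.46).

How high is the top of the climb? The calculation gives a barrier of 14.9 kcal/mol in electronic energy above the minimum at the reactant end of the path at B3LYP-D3(BJ)/def2-SVP in the gas phase. Alongside it stands a barrier of 19.0 kcal/mol in electronic energy above the minimum at the reactant end of the path at ωB97M-V/def2-TZVP//B3LYP-D3(BJ)/def2-SVP in the gas phase. The blind forecast of 21.0 kcal/mol for the barrier in electronic energy above the minimum at the reactant end of the path at B3LYP-D3(BJ)/def2-SVP in the gas phase was 6.1 kcal/mol too high.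

Where on the path does that top lie? The transition state lies at 33% of the stretch of the path in which the bonds change. The blind forecast that the transition state would be early holds: judged by how far the bond changes have come, the transition state is early.

Do the two bonds change together or one after the other? O4-C6 reaches half of its change at 27% of the stretch of the path in which the bonds change, and N2-C3 reaches half of its change at 61% of that stretch. The blind forecast that O4-C6 would change before N2-C3 along the path holds: along the path N2-C3 lags behind O4-C6.

Past the top we look at the same two bonds once more. 76% into the stretch of the path in which the bonds change, the electronic energy at B3LYP-D3(BJ)/def2-SVP in the gas phase stands at 1.4 kcal/mol below the minimum at the reactant end of the path; N2-C3 is 1.79 Å long (bond order 0.68), O4-C6 is 2.51 Å long (0.05).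

How many stages does the whole path hold? The blind forecast that the path would run in one stage holds: the path has a single stage.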